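`[Pd+:1]([c:5]1c(-c2c(cc(cc2F)F)F)c(Cc2ccccc2)c(C)nn1)(<-[OH:3][B-:6]([c:4]1sccc1)(O)O)<-[P:2](C(C)(C)C)(C(C)(C)C)C(C)(C)C`

Two aryl groups share this case: a pyridazine ring held on Pd1 through C5, and a thienyl ring held on B6 through C4. The pyridazine also carries a trifluorophenyl group, a benzyl group and a methyl group. `[Pd+:1]([c:5]1c(-c2c(cc(cc2F)F)F)c(Cc2ccccc2)c(C)nn1)(<-[OH:3][B-:6]([c:4]1sccc1)(O)O)<-[P:2](C(C)(C)C)(C(C)(C)C)C(C)(C)C>>[Pd:1](<-[P:2](C(C)(C)C)(C(C)(C)C)C(C)(C)C)([c:5]1nnc(c(Cc2ccccc2)c1-c1c(cc(F)cc1F)F)C)([c:4]1cccs1)<-[OH:3][B:6](O)O` What happens here is a transmetalation from boron to palladium. Pd1 carries tri-tert-butylphosphine through P2. The remaining contact at the metal comes from O3, a hydroxyl oxygen of the boronate, which gives both electrons to Pd1. Boron B6 holds C4 and three hydroxyl oxygens and bears a formal negative charge, while palladium bears a formal positive one. The drawing leaves it out, but C4 bridges B6 and Pd1 from the start. Pd1-C4 forms and C4-B6 breaks. The neural network potential OrbMol v2 provided both geometries and energies.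

The forecaster took palladium for a cationic square-planar centre, made strongly electrophilic by its positive charge and by the weak donor O3 opposite the electron-poor carbon C5. The tetracoordinate boron, in that reading, made the thienyl ring unusually nucleophilic, and the ring already touched the metal through a pi-type contact at its ipso carbon. Little reorganisation seemed needed, mostly a slide of C4 from boron to palladium through the ring of Pd1, O3, B6 and C4, and the forecaster looked for a modest barrier. The phosphine opposite C4 resisted a firm bond there, and its tert-butyl groups and the ortho-fluorinated aryl group added crowding, which set the limit on that cost. The saddle point was placed early to middling, with the forming contact still well outside the final bond. The step was judged clearly downhill, for a strong palladium-carbon bond formed, charge separation was neutralised in the gas phase, and boron relaxed to a neutral acid held weakly through O3, while the two carbon donors and the phosphine gave back part of the gain.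

Counting starts at the starting minimum, with gas-phase electronic energy. The step crosses a saddle point 3.8 kcal/mol above the start. A single starting conformer stands behind the barrier. For the barrier the forecast came to 8.0 kcal/mol, 4.2 kcal/mol too high. The step ends 14.5 kcal/mol below its start. The guess for the end minus the start, -18.0 kcal/mol, turned out 3.5 kcal/mol too low. The same profile gives a barrier of 18.3 kcal/mol for the way back. The potential approximates ωB97M-V with def2-TZVPD.

At the saddle point C4 stands opposite P2, and O3 opposite C5. In the first minimum Pd1-C4 is 2.32 Å, at the saddle point 2.12 Å, in the second minimum 2.02 Å. For the forming bond at the saddle point the forecast stood at 2.30 Å, 0.18 Å too long. C4-B6 moves from 1.66 Å in the first minimum to 1.94 Å in the transition structure. The guess for the breaking bond at the transition state, 1.85 Å, proved 0.09 Å too short. Pd1-C5 stays at 1.97 Å throughout, and in the first minimum Pd1-P2 is 2.42 Å, at the transition state 2.46 Å, in the second minimum 2.52 Å. At the transition state the angle C4-Pd1-O3 comes to 74°; it is 66° in the first minimum and 83° in the second minimum. The total of the angles between the oxygens at B6 is 331° in the first minimum, 342° in the transition state and 360° in the second minimum. The end point holds the thienyl ring and the pyridazine ring on Pd1, with O3 still attached and boron carrying its three oxygens. No further arrangement of the groups round palladium was computed.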